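The forecaster pictured six atoms taking part in one ring at the transition state. It reasoned that the ether oxygen would push electron density toward the terminal alkyne carbon, and that this carbon would therefore be the one to take the hydrogen. The forecaster thought the oxygen-bearing alkyne carbon should be receptive to the amine nitrogen. It reasoned that the six-membered arrangement would close comfortably. Against that, the forecaster argued that a strong carbon-nitrogen bond and a carbon-hydrogen bond would have to be given up in one step, and that the four-membered ring of the product would add to the cost. The forecaster concluded that the barrier should be large. For the geometry it expected the carbon-hydrogen bond of the ethyl group to be stretched as in a hydrogen caught between two carbons, and it expected the carbon-nitrogen bond to be stretched much further. The forecaster judged that the transition state should be central.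

Let us put the structures on the board ourselves. The reactant is `C(O[C:2]#[CH:7])[NH:6][CH2:8][CH3:9]`. The products are `C1O[C:2](=[CH2:7])[NH:6]1` and `[CH2:9]=[CH2:8]`. Reading the two sides against each other, C7-H9 forms and N6-C2 forms, while C9-H9 breaks and C8-N6 breaks. The atoms H9, C9, C8, N6, C2 and C7 make up the ring of six at the saddle point. The ethyl group on N6 leaves as the two-carbon product, and N6 joins a ring of four atoms with C2, the ether oxygen and the methylene carbon between them.

Now what does the saddle point look like? The calculation gives lengths of 1.53 Å for C7-H9 and 1.46 Å for N6-C2 and 1.30 Å for C9-H9 and 1.88 Å for C8-N6 at the transition state. To weigh those distances we need a measure of bonding: charges are IAO charges and bond orders are Wiberg bond orders in the IAO basis, at B3LYP-D3(BJ)/def2-SVP on the data set's geometries. The calculation gives C8-C9 with a bond order of 1.28 at the transition state and C2-C7 with a bond order of 1.94. On the two forming bonds: the bond order of C7-H9 at the transition state, 0.36, is smaller than that of N6-C2, 0.95. On the two breaking bonds: the bond order of C9-H9 at the transition state, 0.54, and that of C8-N6, 0.55, are about the same. On how far the ring closure at nitrogen has come: N6-C2 has made 88% of its change in bond order at the transition state, and C7-H9 has made 37% of its change in bond order. For the set of four, on average the four forming and breaking bonds stand at 53% of their change in bond order. At the two carbons that exchange the hydrogen, the calculation finds a charge of -0.45 e on C9 and a charge of -0.50 e on C7.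

With the geometry on the board, we turn to the energies, and a word on conventions comes with them: barriers are counted from the reactant as the data set optimised it on its own; unless something else is named they are given in electronic energy, in the gas phase, at B3LYP-D3/TZVP. The RGD1 data set reports no path followed from this saddle point at a DFT level; it assigned the saddle point to this reaction with a trained classifier; the energies, at B3LYP-D3/TZVP, are the set's own, and the bond orders and charges are ours, at B3LYP-D3(BJ)/def2-SVP on the set's geometries. For the forward step the calculation gives a 72.8 kcal/mol barrier in electronic energy at B3LYP-D3/TZVP in the gas phase (above the reactant as the data set optimised it on its own). Between the two sides it gives a 4.9 kcal/mol reaction energy in electronic energy at B3LYP-D3/TZVP in the gas phase (between the molecules of the two sides, each as the data set optimised it on its own). For the way back we have a reverse barrier in electronic energy at B3LYP-D3/TZVP in the gas phase (above the separate products, each as the data set optimised it on its own) that comes to 67.9 kcal/mol.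

That leaves the items one by one. On the height: the blind forecast of 41.0 kcal/mol for the barrier in electronic energy at B3LYP-D3/TZVP in the gas phase (above the reactant as the data set optimised it on its own) lies 31.8 kcal/mol under the calculated value. On the bond from the ethyl carbon to the hydrogen: the blind forecast of 1.35 Å for C9-H9 at the transition state is 0.05 Å longer than the calculated value and counts as a hit. On the bond from the ethyl group to nitrogen: the forecast of 2.05 Å for C8-N6 is 0.17 Å longer than the calculated value. On the position of the saddle point: the blind forecast that the transition state would be central holds: this is a central transition state.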